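`O=[N+]([O-])c1ccc([C:3]2=[CH:10][C@H:1]3[O:6][C:4](=O)[C@:7]2(F)[CH:9]=[CH:11]3)cc1>>O=[C:4]=[O:6].O=[N+]([O-])c1ccc(-[c:3]2[c:7](F)[cH:9][cH:11][cH:1][cH:10]2)cc1`

`CC(C)(C)[C:3]1=[CH:10][C@H:1]2[O:6][C:4](=O)[C@:7]1(F)[CH:9]=[CH:11]2>>O=[C:4]=[O:6].CC(C)(C)[c:3]1[c:7](F)[cH:9][cH:11][cH:1][cH:10]1`

Taken from left to right as drawn, each of the two reactions is a retro-Diels-Alder loss of carbon dioxide from the bicyclic adduct of a 2-pyrone and an alkyne.

Common to the 4-nitrophenyl member and the tert-butyl member is the bicyclic lactone on the left-hand side, with fluorine on one bridgehead carbon, and the pair of molecules on the right-hand side: carbon dioxide beside a fluorinated benzene ring. On the left, the bridgeheads are C1 and C7, and C7 bears the fluorine. Three bridges run between them: C3 and C10, joined by a double bond; C9 and C11, also joined by a double bond; and O6 with the carbonyl carbon C4.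

Two bonds break, C7-C4 and C1-O6, in both reactions, and no bond forms between atoms that were unconnected on the left. O6-C4 rises to a double bond, which gives carbon dioxide its second carbon-oxygen double bond. The six carbons C3, C7, C9, C11, C1 and C10 make up the benzene ring on the right. The double bonds C3-C10 and C9-C11 become bonds of that ring, and C7-C9, C7-C3, C11-C1 and C1-C10, drawn single on the left, gain double-bond character.

The one group that is changed stands on C3: a 4-nitrophenyl group in the 4-nitrophenyl member, a tert-butyl group in the tert-butyl member. On the left, C3 is an atom whose own ring bonds change, and it is bonded to C7, the carbon at which C7-C4 breaks. On the right, the group stands on the benzene ring next to the fluorine-bearing C7, and one atom, C10, separates C3 from C1.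

The four reaction energies are electronic energies, computed for the gas phase; lower means more negative or less positive, and a lower member is named only where the two differ by more than 1.0 kcal/mol; both reaction energies are defined alike: the difference between the separate, relaxed molecules of the two sides, with the left-hand side subtracted; the four numbers rest on the structures optimised at B3LYP-D3(BJ)/def2-SVP.

For the reaction energy at B3LYP-D3(BJ)/def2-SVP the calculation returns -51.2 kcal/mol for the 4-nitrophenyl member and -48.5 kcal/mol for the tert-butyl member; the 4-nitrophenyl member's reaction energy is the lower of the two, by 2.7 kcal/mol.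

The 4-nitrophenyl member's reaction energy at B3LYP-D3(BJ)/def2-TZVP amounts to -56.6 kcal/mol, the tert-butyl member's to -53.9 kcal/mol; the 4-nitrophenyl member's reaction energy is the lower of the two, by 2.7 kcal/mol.

Run the tert-butyl member's reaction forwards and the 4-nitrophenyl member's backwards, on paper: the energy of that exchange is the tert-butyl member's reaction energy less the 4-nitrophenyl member's.

From B3LYP-D3(BJ)/def2-SVP to B3LYP-D3(BJ)/def2-TZVP, -5.4 kcal/mol is the shift of the 4-nitrophenyl member's reaction energy and -5.4 kcal/mol that of the tert-butyl member's: the difference stays at +2.7 kcal/mol, the same to the tenth.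

For 329 counted pairs from 247 reactions of the class, this change of level shifts a reaction energy by 5.4 kcal/mol and the difference within a pair by 0.3 kcal/mol, median sizes; in eight pairs out of ten the difference changes by at most 0.5 kcal/mol; 250 pairs can be ranked at B3LYP-D3(BJ)/def2-SVP, and at B3LYP-D3(BJ)/def2-TZVP the ranking is unchanged in 231, reversed in none and lost, as too close, in 19; the pairs counted for the class include this pair.

Looking ahead to the next pair of this class, no correction is applied: the difference at B3LYP-D3(BJ)/def2-SVP is taken over at B3LYP-D3(BJ)/def2-TZVP, and eight times out of ten that misses by 0.5 kcal/mol or less; in 231 of the 250 ranked pairs the lower member stays the same; single reaction energies are shifted at least twice as much, 5.4 kcal/mol against 0.3 kcal/mol in the median; whether either level is right in itself, these counts do not say.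

In this pair the difference is the same to the tenth at both settings, within the rule's 0.5 kcal/mol; the 4-nitrophenyl member stays the lower member, at B3LYP-D3(BJ)/def2-SVP and at B3LYP-D3(BJ)/def2-TZVP.

How often such an estimate holds was counted on some computed cases of the class; for further cases it may hold less often.

The reaction energies are better taken from ωB97M-V/def2-TZVP, which on the same geometries gives -47.5 kcal/mol for the 4-nitrophenyl member and -44.6 kcal/mol for the tert-butyl member.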